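`O=[C:9]([NH:5]C(C)(C)C)[C@@H:1]([N:6]([C:8]([CH2:2]Cc1ccc(O)c(c1)O)=[O:3])[C:4](C)([CH3:7])C)c1ccc(-c2ccc(cc2)OC)cc1`

Start with what flanks C8-N6. On the nitrogen side, N6 carries the tert-butyl carbon C4 and the methine C1, and C1 holds a methoxybiaryl group and another amide arm through C9, whose nitrogen bears H5 and its own tert-butyl group. On the carbonyl side, C8 holds O3 and the methylene C2, which runs through a further methylene to a catechol ring.

`O=[C:9]([NH:5]C(C)(C)C)[C@@H:1]([N:6]([C:8]([CH2:2]Cc1ccc(O)c(c1)O)=[O:3])[C:4](C)([CH3:7])C)c1ccc(-c2ccc(cc2)OC)cc1`

The moving part is C8-N6, and the drawing stays the same at both ends. The step is a turn around the carbon-nitrogen bond of a tertiary amide. Everything below concerns this turn of the acyl arm against the nitrogen. Both energies and geometries stem from the neural network potential OrbMol v2.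

The forecaster was given the structures, the kind of step and a remark on the starting form, and no number. It reasoned that a nitrogen this crowded twisted the amide and weakened its resonance, which raised the starting form, and that at the transition state the nitrogen could pyramidalise and the bulky groups could splay away from the acyl arm, leaving the barrier below that of an unhindered amide. It then noted that before the turn C4 sat beside C2 while C1 lay beside O3, letting H5 on the neighbouring arm reach back to O3, and that losing this hydrogen bond on rotation pushed the barrier back up a little. After the turn, it reasoned, the tert-butyl group rested beside the small oxygen and C1 faced C2, a steric gain. It judged that this gain and the lost hydrogen bond nearly cancelled, with the loss winning slightly and the end lying a little above the start. At the transition state it took resonance to be gone, with C8-N6 stretched to nearly a single bond and somewhat further by the bulky nitrogen groups.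

Here is what the calculation found. Numbers mean gas-phase electronic energy, measured from the starting form, unless said otherwise. The turn costs a barrier of 13.0 kcal/mol in electronic energy. A single starting conformer stands behind the barrier. On the barrier in electronic energy the forecaster said 15.5 kcal/mol, which is 2.5 kcal/mol too high. Thermal terms turn that figure into a free energy barrier of 11.4 kcal/mol at 298 K and one atmosphere (low modes after Grimme). The same saddle point carries a barrier of 15.1 kcal/mol in electronic energy for the way back. The step ends 2.1 kcal/mol below its start in electronic energy. The guess for end minus start in electronic energy, 0.8 kcal/mol, lay 2.9 kcal/mol too high. In free energy at 298 K the end lies at -2.4 kcal/mol against the start.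

Now the shape of the move. C1 and C4 trade places: C1 is on the side of O3 before the turn, C4 after the turn. The torsion angle O3-C8-N6-C1 is about 0° before the turn, 85° in the transition structure and about 170° after the turn. Before the turn the torsion angle O3-C8-N6-C4 is about -165°, at the transition state -63°, after the turn about -10°. At the transition state both groups on N6 lean toward O3, one on each face of the carbonyl plane. C8-N6 is 1.38 Å before the turn, 1.43 Å at the saddle and 1.37 Å after the turn. The guess of 1.46 Å for the axis at the saddle point proved 0.03 Å too long. C8-O3 passes from 1.23 Å before the turn to 1.21 Å at the saddle point and to 1.22 Å after the turn. Before the turn C8-C2 is 1.52 Å, at the saddle point 1.51 Å, after the turn 1.53 Å. Around the nitrogen, the total of the bond angles around N6 moves from 358° through about 350° at the saddle point to 360°. At the saddle point the dihedral angle C1-N6-C4-C7 comes to 166°; it is about 130° before the turn and about 120° after the turn. The neighbours join in: C1-C9 turns as well on the way, and N6-C4 turns as well on the way. Follow the amide proton on the neighbouring arm as well. H5···O3 is 2.2 Å in the transition state, against 2.1 Å before the turn and 3.5 Å after the turn. The hydrogen bond thus survives at this saddle point, so the guess that it would be lost on the way up the barrier did not hold. OrbMol v2 was trained to match ωB97M-V in def2-TZVPD. Keep one limit of this picture in mind. Only one of the two ways over the top was calculated.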